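What would I think on first seeing these two structures? The forecaster thought of a shift of a saturated carbon from one carbon atom to another.

I check the drawings myself. The reactant is `O[CH:8](O)[CH2:4][C:7]1=[N+:3]([CH2-:9])C1`. The product is `O[CH:8](O)[CH2:9][N:3]1C[C:7]1=[CH2:4]`. C8 carries two hydroxyl groups and one hydrogen. In the reactant C8 is bonded to C4, and C4 is bonded to the ring carbon C7. N3 bears a formal positive charge, and C9 on it bears a formal negative charge. In the product neither charge is drawn. C8-C4 breaks. C8-C9 forms. C7-C4 rises to a double bond, and C7-N3 drops to a single bond. The reacting atoms C8, C4, C7, N3 and C9 form a ring of five atoms at the transition state. That much I can commit to.

Now the forecast. The forecaster reasoned that a shift of this kind is electronically disfavoured (a mistake, since this shift across an ylide is thermally allowed by orbital symmetry) and geometrically awkward. It reasoned that the migrating carbon would have to bridge the four-atom unit. The forecaster thought that the two hydroxyl groups on the migrating carbon could stabilise partial positive or radical character there, and it thought that this should moderate the cost. From these reasons it guessed its barrier.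

For the lengths, the forecaster argued that both changing bonds join carbon to carbon and should be of like strength. It expected both to be stretched at the transition state, and it expected the breaking one to be stretched less than the forming one.

For the position, the forecaster expected a strongly stabilised product, since the formal charges would be gone. It reasoned that the migrating carbon would need a long displacement before the new bond could take over, so it guessed a central transition state.

That is the forecast. Now the calculation.

The energies are electronic energies at B3LYP-D3/TZVP in the gas phase, each side as the set optimised it: the energies and the saddle point come from the RGD1 data set, which assigned the saddle point to this reaction with a trained classifier and reports no path followed from it at a DFT level. Ours are the bond orders (Wiberg, IAO basis) and the IAO charges, at B3LYP-D3(BJ)/def2-SVP on the set's geometries.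

I take the geometry of the saddle point. The calculation gives 2.49 Å for C8-C9 and 2.26 Å for C8-C4 at the transition state. I turn to the bond orders there and find C8-C9 with a bond order of 0.37 and C8-C4 with a bond order of 0.41. On the share of each change: C8-C9 has made 38% of its change in bond order, and C8-C4 has made 58% of its change in bond order. On the two as a pair: on average the two forming and breaking bonds stand at 48% of their change in bond order. The two flanking bonds come next, and the calculation gives C9-N3 with a bond order of 1.30 and C7-C4 with a bond order of 1.48. For the charges the calculation gives C8 with a charge of 0.15 e, C9 with a charge of -0.27 e and C4 with a charge of -0.30 e.

Now the energies. The calculation gives a barrier above the reactant that comes to 54.2 kcal/mol. For the step as a whole it gives a reaction energy that comes to -32.3 kcal/mol. For the back reaction it gives a reverse barrier of 86.5 kcal/mol above the product.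

I go through the verdicts item by item. On the forming bond: the blind forecast of 2.30 Å for C8-C9 at the transition state was 0.19 Å too short. On the breaking bond: the forecast of 2.15 Å for C8-C4 was 0.11 Å too short, which counts as a hit. On the position of the saddle point: the blind forecast that the transition state would be central holds: the saddle point is central. On the height: the blind forecast of 38.0 kcal/mol for the barrier was 16.2 kcal/mol too low.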